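Read the groups off the drawing first: `O=c1o[cH:7][cH:3][cH:8][cH:5]1.CO[C:6](C)=[CH2:1]>>CO[C@@:6]1(C)[C@@H:7]2OC(=O)[C@@H:5]([CH:8]=[CH:3]2)[CH2:1]1`. In the six-membered lactone ring, C7 stands next to the ring oxygen and C5 next to the carbonyl carbon, with C3 and C8 between them. On the other partner, C6 carries a methoxy group and a methyl group, while C1 is a methylene end. C5-C1 and C7-C6 are the two new bonds. C8-C3 rises to a double bond, and C1-C6, C5-C8 and C3-C7 each drop to a single bond.

The step drawn here, read from left to right, is a Diels-Alder reaction of a 2-pyrone with an alkene.

The forecaster reasoned that the carbonyl and the ring oxygen would pull density out of the ring, and that the methoxy group would push density onto C1. It reasoned that this polar match would lower the barrier. It thought the ring would have to give up some delocalization. A new quaternary center at C6 should push the barrier back up. For the overall energy, the forecaster reasoned that two new sigma bonds would pay for two pi bonds and the lost delocalization. It expected the bridged product to carry some cost, and it judged that the step would end clearly downhill without being dramatically so.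

Now for the height of the climb. Unless something else is named, an energy here is an electronic energy at ωB97M-V/def2-TZVP on geometries from B3LYP-D3(BJ)/def2-SVP in the gas phase and a barrier is counted from the separated molecules. Counted that way, the calculation arrives at a 27.9 kcal/mol barrier above the separated molecules, in electronic energy at ωB97M-V/def2-TZVP//B3LYP-D3(BJ)/def2-SVP in the gas phase. The blind forecast of 22.0 kcal/mol for the barrier in electronic energy above the separated molecules at ωB97M-V/def2-TZVP//B3LYP-D3(BJ)/def2-SVP in the gas phase lies 5.9 kcal/mol under the calculated value.

That same saddle point carries other numbers, depending on the kind of energy. Zero-point energy comes in with a 29.2 kcal/mol barrier above the separated molecules, in electronic energy with zero-point energy at ωB97M-V/def2-TZVP//B3LYP-D3(BJ)/def2-SVP in the gas phase. The enthalpy of activation is the heat content of the transition state minus that of the starting molecules, with zero-point and thermal energy included. For this kind of energy the calculation has a 28.4 kcal/mol barrier above the separated molecules, in enthalpy at ωB97M-V/def2-TZVP//B3LYP-D3(BJ)/def2-SVP in the gas phase. Free energy is the next figure to weigh, with a 42.8 kcal/mol barrier above the separated molecules, in free energy (harmonic, 1 atm) at ωB97M-V/def2-TZVP//B3LYP-D3(BJ)/def2-SVP in the gas phase. Another treatment of the low modes brings a 43.1 kcal/mol barrier above the separated molecules, in free energy (low modes after Grimme, 1 atm) at ωB97M-V/def2-TZVP//B3LYP-D3(BJ)/def2-SVP in the gas phase. A different standard state brings a 40.9 kcal/mol barrier above the separated molecules, in free energy (harmonic, 1 M) at ωB97M-V/def2-TZVP//B3LYP-D3(BJ)/def2-SVP in the gas phase, and the low-mode treatment on that same state brings a 41.2 kcal/mol barrier above the separated molecules, in free energy (low modes after Grimme, 1 M) at ωB97M-V/def2-TZVP//B3LYP-D3(BJ)/def2-SVP in the gas phase.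

A chemist should also ask where the count starts. The two partners can sit together in a complex, and that zero gives a 33.3 kcal/mol barrier above the complex of the two partners, in electronic energy at ωB97M-V/def2-TZVP//B3LYP-D3(BJ)/def2-SVP in the gas phase. In free energy the same zero gives a 37.2 kcal/mol barrier above the complex of the two partners, in free energy (harmonic, 1 M) at ωB97M-V/def2-TZVP//B3LYP-D3(BJ)/def2-SVP in the gas phase. The gap between the two zeros has a figure of its own at the level of the geometries. Counted from the complex of the two partners the barrier in electronic energy at B3LYP-D3(BJ)/def2-SVP in the gas phase is 7.2 kcal/mol higher than counted from the separated molecules. One caution: in a basis of this size each partner borrows the other's basis functions once the two are close, which lowers the complex and the transition state by a few kcal/mol against the separated molecules (basis-set superposition).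

Now to where the step leads. The path shows a -18.8 kcal/mol reaction energy between the minima at the two ends of the path, in electronic energy at ωB97M-V/def2-TZVP//B3LYP-D3(BJ)/def2-SVP in the gas phase. The geometry level has a -11.8 kcal/mol reaction energy between the minima at the two ends of the path, in electronic energy at B3LYP-D3(BJ)/def2-SVP in the gas phase. The step delivers a -24.2 kcal/mol reaction energy between the separate, relaxed molecules of the two sides, in electronic energy at ωB97M-V/def2-TZVP//B3LYP-D3(BJ)/def2-SVP in the gas phase. The blind forecast of -20.0 kcal/mol for the reaction energy in electronic energy between the separate, relaxed molecules of the two sides at ωB97M-V/def2-TZVP//B3LYP-D3(BJ)/def2-SVP in the gas phase lies 4.2 kcal/mol over the calculated value.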